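Read the groups off `FC(F)(F)[C:7]#[CH:6].c1ccc2c(c1)O[B:4]([Br:2])O2>>FC(F)(F)/[C:7](=[CH:6]/[B:4]1Oc2ccccc2O1)[Br:2]`. On the left, C7 carries the trifluoromethyl group and C6 carries one hydrogen, and these two carbons share a triple bond. B4 carries Br2 and two oxygens, and those oxygens tie it to a benzene ring.

On the right, C6-C7 is drawn as a double bond. C6-B4 and C7-Br2 are new bonds, and B4-Br2 is lost. Br2 stands on the carbon with the trifluoromethyl group, and B4 stands on the carbon with the hydrogen. As drawn, from left to right, this step is a haloboration of an alkyne, boron and the halogen adding to one side over four centres.

One saddle point stands behind this change. How high is it, in which kind of energy, and counted from where? What follows is electronic energy at ωB97M-V/def2-TZVP on geometries from B3LYP-D3(BJ)/def2-SVP in the gas phase, with each barrier counted from the separated molecules, wherever nothing else is named. The step carries a 33.5 kcal/mol barrier above the separated molecules, in electronic energy at ωB97M-V/def2-TZVP//B3LYP-D3(BJ)/def2-SVP in the gas phase.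

What happens to that figure once the molecules vibrate? With the zero-point term, the step has a 33.2 kcal/mol barrier above the separated molecules, in electronic energy with zero-point energy at ωB97M-V/def2-TZVP//B3LYP-D3(BJ)/def2-SVP in the gas phase. At B3LYP-D3(BJ)/def2-SVP in the gas phase, electronic energy with zero-point energy in place of electronic energy moves the barrier, counted from the separated molecules, by 0.3 kcal/mol: the two values count as about the same.

And in enthalpy? Here the calculation places a 33.1 kcal/mol barrier above the separated molecules, in enthalpy at ωB97M-V/def2-TZVP//B3LYP-D3(BJ)/def2-SVP in the gas phase.

Free energy is the next kind to ask about. The harmonic treatment yields a 44.6 kcal/mol barrier above the separated molecules, in free energy (harmonic, 1 atm) at ωB97M-V/def2-TZVP//B3LYP-D3(BJ)/def2-SVP in the gas phase. With the low modes after Grimme, the step has a 45.9 kcal/mol barrier above the separated molecules, in free energy (low modes after Grimme, 1 atm) at ωB97M-V/def2-TZVP//B3LYP-D3(BJ)/def2-SVP in the gas phase.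

One choice remains within free energy. The standard state of a dissolved species is the fixed concentration to which its free energy is referred. On that reference, the harmonic treatment comes to a 42.7 kcal/mol barrier above the separated molecules, in free energy (harmonic, 1 M) at ωB97M-V/def2-TZVP//B3LYP-D3(BJ)/def2-SVP in the gas phase. The low modes after Grimme come to a 44.0 kcal/mol barrier above the separated molecules, in free energy (low modes after Grimme, 1 M) at ωB97M-V/def2-TZVP//B3LYP-D3(BJ)/def2-SVP in the gas phase.

Where else can the count start? The two partners also form a complex at the reactant end of the path, and that minimum is a second zero. Counted from there, the step carries a 38.2 kcal/mol barrier above the complex of the two partners, in electronic energy at ωB97M-V/def2-TZVP//B3LYP-D3(BJ)/def2-SVP in the gas phase. In free energy with the low modes after Grimme, the same saddle point stands at a 38.9 kcal/mol barrier above the complex of the two partners, in free energy (low modes after Grimme, 1 atm) at ωB97M-V/def2-TZVP//B3LYP-D3(BJ)/def2-SVP in the gas phase.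

How far apart do the two zeros lie? Counted from the complex of the two partners the barrier in electronic energy at B3LYP-D3(BJ)/def2-SVP in the gas phase is 6.3 kcal/mol higher than counted from the separated molecules. Keep basis-set superposition in mind: with a double-zeta basis, partners that sit close use each other's basis functions, so the complex and the saddle point both come out a few kcal/mol too low relative to the separated molecules.

Where does the step lead, once the new bonds stand? The path ends with a reaction energy that comes to -22.0 kcal/mol between the minima at the two ends of the path, in electronic energy at ωB97M-V/def2-TZVP//B3LYP-D3(BJ)/def2-SVP in the gas phase. The calculation also has a reaction energy that comes to -24.7 kcal/mol between the minima at the two ends of the path, in electronic energy at B3LYP-D3(BJ)/def2-SVP in the gas phase.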